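Start with the groups on and next to the reacting atoms, as you can read them in this drawing: `COc1ccccc1[S@@:4](=[O:6])[S:7][CH3:3]>>COc1ccccc1[S:4][OH:6].[S:7]=[CH2:3]`. The step drawn here, read from left to right, is a syn elimination of a thiosulfinate over five centres, giving a thiocarbonyl compound and a sulfenic acid. What sits on S4? You find an aryl ring, and on the ring carbon next to the one that bears S4 stands a methoxy group. S4 also holds O6 by a double bond and S7 by a single bond, and the drawing gives S4 a defined configuration. What is bonded to S7 besides S4? Only C3, a methyl carbon, and H3 is one of its three hydrogens. Now the product side: which molecules do you get? One is the sulfenic acid `COc1ccccc1[S:4][OH:6]`, with the same methoxy-bearing aryl ring on S4, S4 bound to O6, and O6 bound to the former H3. The other is thioformaldehyde, `[CH2:3]=[S:7]`, made up of S7, C3 and two hydrogens. Which bonds are new, and which are gone? H3 leaves C3 and passes to O6: H3-O6 is the new bond, and H3-C3 is lost. S7-S4 breaks too, which leaves two separate molecules. S4-O6 drops to a single bond. C3-S7 rises to a double bond. A reaction energy is the difference between the separate, relaxed molecules of the two sides; only the level of the energy changes: the geometries are those of B3LYP-D3(BJ)/def2-SVP; the energies are electronic, in the gas phase. For this step the calculation gives a reaction energy of 14.3 kcal/mol at B3LYP/def2-SVP and of 21.2 kcal/mol at B3LYP-D3(BJ)/def2-SVP; that is a shift of +6.9 kcal/mol. In this class, with 83 steps counted, the same change of level shifts the reaction energy by +7.3 kcal/mol in the median, by +6.1 kcal/mol to +8.6 kcal/mol in eight of ten; among those counted, this step lies inside that span. For a further step in this class, the reaction energy at B3LYP-D3(BJ)/def2-SVP is estimated as the one at B3LYP/def2-SVP plus 7.3 kcal/mol, with a margin of 1.3 kcal/mol, as far as that span reaches from the median; the margin is on the shift between the two levels alone, not on how accurate either level is. On this step: 14.3 kcal/mol plus 7.3 kcal/mol gives 21.6 kcal/mol; the value computed at B3LYP-D3(BJ)/def2-SVP is 21.2 kcal/mol; the difference, 0.4 kcal/mol, is inside the margin.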